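`CO[C:8]1=[CH:9]C[CH:2]=[CH:4]1.N#C[C:6]#[CH:5]`

A methoxy group sits on C8 and a cyano group on C6 in the reaction as drawn: `CO[C:8]1=[CH:9]C[CH:2]=[CH:4]1.N#C[C:6]#[CH:5]>>CO[C:8]1=[CH:4][C@H:2]2C[C@@H:9]1[C:6](C#N)=[CH:5]2`. The step drawn here, read from left to right, is a Diels-Alder reaction with an alkyne as the dienophile.

What is each molecule? One reactant, `CO[C:8]1=[CH:9]C[CH:2]=[CH:4]1`, is a five-membered carbon ring. Its two double bonds, C9-C8 and C4-C2, are joined by the single bond C8-C4, and a methylene carbon links C2 and C9 to complete the ring. The diene therefore runs C9, C8, C4, C2, with C9 and C2 as its ends. C8 is an inner diene carbon and bears the methoxy group in place of a hydrogen, while C9, C4 and C2 bear one hydrogen each. The other reactant, `[CH:5]#[C:6]C#N`, holds the triple bond C6-C5. C6 bears the cyano group and C5 bears a hydrogen.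

Which end of the diene meets which alkyne carbon? The two ends differ as drawn: C9 stands next to the methoxy-bearing C8, and C2 stands next to C4. The new bond C9-C6 forms between that methoxy-side end and the cyano-bearing alkyne carbon, and the new bond C2-C5 forms at the other end.

What happens to the bonds already there? C9-C8 drops to a single bond, and so does C4-C2. C8-C4 rises to a double bond, and C6-C5 drops to a double bond. At the saddle point the reacting atoms form a ring of six atoms.

What is new in the product, `CO[C:8]1=[CH:4][C@@H:2]2[CH:5]=[C:6](C#N)[C@H:9]1C2`? It has a bicyclic skeleton, with the methylene carbon as a bridge between C2 and C9. Each of these two bridgehead carbons now bears one hydrogen and three carbon neighbours.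

Both barriers are electronic energies in the gas phase, counted from the separated molecules, on geometries from B3LYP-D3(BJ)/def2-SVP. This step's barrier is 10.0 kcal/mol at B3LYP-D3(BJ)/def2-SVP and 13.1 kcal/mol at B3LYP-D3(BJ)/def2-TZVP: it moves by +3.1 kcal/mol. In its class, 78 steps computed alike, the same change comes to +2.5 kcal/mol in the median and to between +1.6 kcal/mol and +3.1 kcal/mol in eight of ten: this step lies at the upper edge of that span. In eight of ten or more of these steps the class's median, added to the barrier at B3LYP-D3(BJ)/def2-SVP, gave the barrier at B3LYP-D3(BJ)/def2-TZVP to within 0.9 kcal/mol: on a next step of the class computed alike allow for that much. Tried on this step: 12.5 kcal/mol expected, 13.1 kcal/mol found at B3LYP-D3(BJ)/def2-TZVP: off by 0.6 kcal/mol, inside the allowance.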